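`CC(C)O/[C:8]([CH:6]=[CH2:3])=[CH:7]/[CH:4]=[C:2]=O`

Two groups mark the reacting ends of the open-chain reactant: the ketene unit, whose carbon C2 carries a doubly bonded oxygen and no hydrogen, and the vinyl unit, whose end C3 is a methylene; the step as drawn is `CC(C)O/[C:8]([CH:6]=[CH2:3])=[CH:7]/[CH:4]=[C:2]=O>>CC(C)O[C:8]1=[CH:6][CH2:3][C:2](=O)[CH:4]=[CH:7]1`. The step drawn here, read from left to right, is a six-electron ring closure of a dienylketene to a cyclohexa-2,4-dienone. The reactant is an open chain of six carbons, running C2, C4, C7, C8, C6, C3, with three carbon-carbon double bonds, between C2 and C4, between C7 and C8, and between C6 and C3. The isopropoxy group stands on C8, which bears no hydrogen and is bonded to C6, the neighbour of the methylene end; C4, C7 and C6 each bear one hydrogen. The product is a six-membered ring of carbon atoms. One new bond appears on the product side, C2-C3, joining the two ends of the chain, and no pair of bonded atoms comes apart. C2-C4, C7-C8 and C6-C3 each drop to a single bond, while C4-C7 and C8-C6 each rise to a double bond. In the product C2 is a ketone carbon flanked by C3 and C4, and C3 is a ring methylene flanked by C2 and C6. All energies are electronic energies in the gas phase; by reaction energy is meant the difference between the reactant and the product, each at its lowest located minimum; the geometries come from B3LYP-D3(BJ)/def2-SVP and stay the same at both levels. The reaction energy of this step is -26.2 kcal/mol at M06-2X/def2-TZVP, -28.5 kcal/mol at ωB97M-V/def2-TZVP; that is a shift of -2.3 kcal/mol. Within the class, over 127 counted steps, shifts run from -3.1 kcal/mol to -1.8 kcal/mol in eight cases of ten, with a median of -2.3 kcal/mol; among those counted, this step lies inside that span. With a further step of this class in hand, take 2.3 kcal/mol off the value at M06-2X/def2-TZVP, and the result estimates its reaction energy at ωB97M-V/def2-TZVP; the margin is 0.8 kcal/mol (how far the span above reaches from its median); that margin is on the change of level alone. On this step -26.2 kcal/mol less 2.3 kcal/mol gives -28.5 kcal/mol, which is the value computed at ωB97M-V/def2-TZVP to the tenth.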